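`CC(=O)[N-:2]/[N+:4](C)=[N:7]/C(F)(F)F.C[C:8]#[CH:9]>>CC(=O)[N:2]1[N:4](C)[N:7](C(F)(F)F)[CH:9]=[C:8]1C`

`CC(=O)[N-:2]/[N+:4](C)=[N:7]/C(F)(F)F.FC(F)[C:8]#[CH:9]>>CC(=O)[N:2]1[N:4](C)[N:7](C(F)(F)F)[CH:9]=[C:8]1C(F)F`

Each of the two reactions drawn here, read from left to right, is a 1,3-dipolar cycloaddition of an azimine to an alkyne.

The methyl member and the difluoromethyl member share one azimine, an open chain of three nitrogen atoms, N2, N4 and N7. N2 carries an acetyl group and a negative formal charge. The central N4 carries a methyl group and a positive formal charge. N7, joined to N4 by a double bond, carries a trifluoromethyl group. The partner in each member is a terminal alkyne, whose triple bond joins C8 to C9; C9 bears a hydrogen atom. In both reactions two bonds form, N7-C9 and N2-C8, and the two end atoms of the azimine chain become attached to the two alkyne carbons. N7-N4 drops to a single bond, C9-C8 drops to a double bond, and no bond is drawn as breaking. The one group that is changed stands on C8: a methyl group in the methyl member, a difluoromethyl group in the difluoromethyl member. It sits directly on a reacting atom, the carbon that gains the bond to N2. Each product is a neutral five-membered ring of N2, N4, N7, C9 and C8, with a double bond between the two carbon atoms. The acetyl, methyl and trifluoromethyl groups remain on their nitrogen atoms in this ring, and C8 retains the group that distinguishes the member.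

Which barrier is the lower is said only for gaps over 1.0 kcal/mol; both members' barriers are counted from the separated molecules; all barriers here come from one level, B3LYP-D3(BJ)/def2-SVP, in the gas phase; the geometries come from B3LYP-D3(BJ)/def2-SVP for both kinds of energy, the harmonic frequencies from the same level; the zero-point-corrected energy is the electronic energy plus the zero-point energy of the harmonic vibrations.

The methyl member comes to a barrier of 7.3 kcal/mol in electronic energy, the difluoromethyl member to one of 3.6 kcal/mol: the two lie 3.7 kcal/mol apart, and the difluoromethyl member has the lower barrier.

In the zero-point-corrected energy one finds a barrier of 8.6 kcal/mol for the methyl member and of 4.5 kcal/mol for the difluoromethyl member: the difluoromethyl member has the lower one, by 4.1 kcal/mol.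

From electronic energy to the zero-point-corrected energy the methyl member's barrier moves by +1.3 kcal/mol and the difluoromethyl member's by +0.9 kcal/mol; the gap between the two, counted as the difluoromethyl member's barrier less the methyl member's, changes from -3.7 kcal/mol to -4.1 kcal/mol, by 0.4 kcal/mol.

With 532 pairs of 359 reactions of this class counted, a gap moves by 0.2 kcal/mol in the median where a barrier moves by 0.9 kcal/mol (sizes alone), and by 0.3 kcal/mol or less in eight pairs of ten; 355 of the pairs have a gap that is called in electronic energy: in the zero-point-corrected energy the order is kept in 342 of these, turned round in none and too close to call in 13; this pair is one of those counted.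

When a further pair of the class is taken up, what the gap is in electronic energy serves as the estimate in the zero-point-corrected energy, and 0.3 kcal/mol is what eight of ten keep within; a single barrier is another matter: its median move, 0.9 kcal/mol, is at least twice the gap's, 0.2 kcal/mol; none of these numbers says how accurate the harmonic treatment is.

Worked on this pair: a move of 0.4 kcal/mol, beyond the 0.3 kcal/mol that eight of ten keep; the order of the two holds, with the difluoromethyl member the lower in electronic energy as in the zero-point-corrected energy.

How often such an estimate holds was counted on some computed cases of the class; for further cases it may hold less often.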